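`n1nc(N(C(NC(=O)c2c(F)cccc2F)=O)C[CH:6]=[CH2:2])[c:1]cc1SCCCC`

How far apart do C1 and C6 stand at the transition state of this step, and what does reaching it cost? The step as drawn is `n1nc(N(C(NC(=O)c2c(F)cccc2F)=O)C[CH:6]=[CH2:2])[c:1]cc1SCCCC>>c1[c:1]2[C@H:6](CN(C(NC(=O)c3c(cccc3F)F)=O)c2nnc1SCCCC)[CH2:2]`. As drawn, the step is an attack of an aryl radical on an allyl group that closes a five-membered ring.

C1 is the carbon that lacks its hydrogen in the reactant, in a six-membered ring with two adjacent nitrogens. Its neighbour on one side carries the nitrogen that holds the allyl group, with C6 as the inner alkene carbon and C2 as the terminal one. That nitrogen also bears a carbonyl chain running to a benzoyl group with two fluorines, and a butylthio group sits on the ring carbon next but one to C1. The new bond is C6-C1. It closes a ring of five atoms: C1, its neighbour, the nitrogen, the allyl methylene carbon and C6. C2-C6 turns into a single bond, and the product carries its radical on C2, a methylene end.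

What do the two carbon-carbon bonds look like at the transition state? The optimised structure has C6-C1 at 2.32 Å in the transition state, set beside C6-C1 measuring 1.51 Å at the product end. For the alkene bond, the calculation places a C2-C6 distance of 1.32 Å in the path's first minimum, a C2-C6 distance of 1.34 Å in the transition state and a C2-C6 distance of 1.48 Å at the product end.

Now the cost. Here barriers start from the reactant-side minimum, in gas-phase electronic energy. A neural network potential named OrbMol v2 produced the structures and energies. How high is the climb to the ring closure? The calculation returns a 2.0 kcal/mol barrier. And where does the step finish? The ring closure has a reaction energy that comes to -35.0 kcal/mol between the minima at either end. The barrier is that of one starting conformer. The potential approximates ωB97M-V with def2-TZVPD.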